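How high is the barrier for this step, and how long is the new bond at its transition state?

Let's take it slowly, and begin with the drawing: `FC(F)([c:3]1[cH:8]cc(s1)-c1cc(C#N)cc([C@@]2(C(C)C)c3c(C)[nH]nc3OC(N)=C2C#N)c1)F.[CH3:5]>>[C:3]1(C(F)(F)F)SC(c2cc(cc(c2)C#N)[C@]2(c3c(OC(N)=C2C#N)n[nH]c3C)C(C)C)=C[C@@H:8]1[CH3:5]`

Look at the atoms that react. C8 is a ring carbon bearing one hydrogen, in a five-membered ring that contains sulfur. Its neighbour C3 is bonded to that sulfur and carries the trifluoromethyl group. The other ring carbon next to sulfur carries the benzene ring with the cyano group. C5 is the carbon of the methyl radical. One bond forms, C8-C5, and C8-C3 becomes single in the product.

The step is an attack of a small carbon radical on a ring carbon of a five-membered aromatic ring.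

Now think it through from the structures, as the forecaster did. The forecaster reasoned that attack at C8 would place the unpaired electron on C3, where the sulfur lone pairs should stabilise it. It thought the spin would stay localised there and offer less help at the transition state than a delocalised radical. The forecaster judged the methyl radical to be nearly neutral to slightly nucleophilic. It expected the trifluoromethyl group to lower the barrier slightly through polar effects. It reasoned that a less aromatic ring should give an electronic barrier a little below that for addition to benzene. The forecaster expected joining two species into one to add a free energy cost in lost translational and rotational entropy. It expected an early transition state, with the forming C8-C5 bond long.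

Now the geometry. The saddle point shows C8-C5 of length 2.19 Å in the transition state and a C8-C3 distance of 1.39 Å in the transition structure.

The forecast of 2.28 Å for C8-C5 was 0.09 Å too long.

For comparison, the reactant shows a C8-C3 distance of 1.36 Å at the reactant end. The product shows a C8-C3 length of 1.50 Å at the path's end and a C8-C5 distance of 1.54 Å at the path's product end.

That brings us to the energy. Counting starts at the isolated molecules, with gas-phase free energy (low modes treated after Grimme, 1 atm and 298 K). The origin of both geometries and energies is a neural network potential named OrbMol v2.

For this step the calculation finds a 19.4 kcal/mol barrier. The barrier rests on a single starting conformer.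

The blind forecast of 18.5 kcal/mol for the barrier turned out 0.9 kcal/mol too low.

On the product side stands a -5.3 kcal/mol reaction energy, between the separate, relaxed molecules of the two sides. The potential approximates ωB97M-V/def2-TZVPD. To agree with DFT on like steps, the energy of the separated reactants was raised by four tenths of a kcal/mol.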